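Amino and iminomethyl groups share one carbon of a three-membered carbon ring, methyl and hydroxyl groups share a second, and the third carbon is a methylene: `[H]/[N:9]=[CH:6]/[C:8]1(N)[CH2:5][C:1]1(C)O>>C/[C:1](O)=[CH:5]\[C:8](N)=[CH:6]/[NH2:9]`. By its class are meant the steps of two public data sets, computed anew, that share its pattern of bonds formed, broken and changed in order between the same elements.

Which atom is which in the reactant? C8 is the ring carbon with the amino group and the side chain. The side chain's carbon, C6, is joined to C8 by a single bond and to the nitrogen N9 by a double bond, and N9 bears one hydrogen. C1 is the ring carbon with the methyl and hydroxyl groups. C5 is the methylene carbon, and one of its two hydrogens is H5.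

Which bonds are lost and which are made? H5 passes from C5 to N9: C5-H5 breaks and N9-H5 forms. C1-C8 also breaks, and the three-membered ring opens.

What shape do the reacting atoms take at the saddle point? They form a ring of six atoms, which runs H5, C5, C1, C8, C6, N9 and back to H5.

What is new in the product? C1-C5 rises to a double bond, C8-C6 rises to a double bond, and N9-C6 drops to a single bond. The product is an open-chain diene. C1 still bears its methyl and hydroxyl groups, C5 now bears one hydrogen, C8 still bears its amino group, and N9, joined to C6, now bears two hydrogens.

Counted from the minimum at the reactant end of the path: electronic energies, gas phase, geometries from B3LYP-D3(BJ)/def2-SVP throughout. 48.3 kcal/mol at M06-2X/def2-TZVP, 48.3 kcal/mol at ωB97M-V/def2-TZVP: this step's barrier moves by 0.0 kcal/mol between the two. In its class, 41 steps computed alike, the same change comes to +1.7 kcal/mol in the median and to between +0.6 kcal/mol and +2.3 kcal/mol in eight of ten: this step lies under the lower end of that span. The barrier at M06-2X/def2-TZVP with the class's median added came within 1.1 kcal/mol of the barrier at ωB97M-V/def2-TZVP in eight of ten or more of these steps: allow for as much on a next step of the class. This step's own sum, 50.0 kcal/mol, misses its barrier at ωB97M-V/def2-TZVP by 1.7 kcal/mol: more than the allowance; with nothing added the two barriers lie 0.0 kcal/mol apart; this step is itself among the 41 steps counted.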